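`CC[S+:2]([CH2:1][CH3:3])[CH-:4]c1ccccc1F`

Start with what is drawn. Sulfur S2 carries the positive charge and three carbon groups: an ethyl group that stays in place, a second ethyl group made of C1 and C3, and C4. C1 sits directly on sulfur, and C3 at the far end of that ethyl group holds H3. C4 carries the negative charge, one hydrogen and a benzene ring, with a fluorine beside the point of attachment. The reaction as drawn is `CC[S+:2]([CH2:1][CH3:3])[CH-:4]c1ccccc1F>>[CH2:3]=[CH2:1].CC[S:2][CH2:4]c1ccccc1F`. Reading across the arrow, H3-C4 forms, H3-C3 breaks and C1-S2 breaks. C3-C1 rises to a double bond, and S2 ends up as a neutral sulfur.

The step drawn here, read from left to right, is an alpha',beta elimination of a free sulfonium ylide over five centres, the ylide carbon taking the beta hydrogen, giving an alkene and a sulfide.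

The forecaster reasoned that C4 should reach H3 easily and that an ylide would start high in energy, which should keep the climb in check. It expected the ring and the fluorine to make C4 a weaker base, and it expected that to raise the cost of taking H3. Breaking C1-S2 during that transfer should also demand distortion. The forecaster reasoned that the new H3-C4 bond and the double bond between C3 and C1 should outweigh the lost C1-S2 bond. It expected the loss of the formal charges to push the same way, and it expected the step to run downhill.

Here the level is ωB97M-V/def2-TZVP//B3LYP-D3(BJ)/def2-SVP in the gas phase, energies are told in electronic energy and a barrier is measured from the reactant at its lowest located minimum, save where something else is named.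

The climb from the ylide to the saddle point comes out as a barrier of 22.1 kcal/mol in electronic energy above the reactant at its lowest located minimum at ωB97M-V/def2-TZVP//B3LYP-D3(BJ)/def2-SVP in the gas phase. On the barrier, the blind forecast of 28.0 kcal/mol for the barrier in electronic energy above the reactant at its lowest located minimum at ωB97M-V/def2-TZVP//B3LYP-D3(BJ)/def2-SVP in the gas phase proved 5.9 kcal/mol too high. A second count starts where the path itself starts, and it gives a barrier of 22.1 kcal/mol in electronic energy above the minimum at the reactant end of the path at ωB97M-V/def2-TZVP//B3LYP-D3(BJ)/def2-SVP in the gas phase.

Next comes the choice of method on fixed structures. One set of structures, the saddle point and the minima on both sides as optimised at B3LYP-D3(BJ)/def2-SVP, gives a barrier in electronic energy above the reactant at its lowest located minimum in the gas phase of 12.5 kcal/mol at B3LYP-D3(BJ)/def2-SVP, 14.2 kcal/mol at B3LYP/6-31G(d), 17.5 kcal/mol at M06-2X/6-311+G(d,p) and 22.1 kcal/mol at ωB97M-V/def2-TZVP. Set against the geometry's own level, in electronic energy in the gas phase, the change from B3LYP-D3(BJ)/def2-SVP to B3LYP/6-31G(d)//B3LYP-D3(BJ)/def2-SVP raises the barrier, counted from the reactant at its lowest located minimum, by 1.7 kcal/mol. On the same reference, in electronic energy in the gas phase, the change from B3LYP-D3(BJ)/def2-SVP to M06-2X/6-311+G(d,p)//B3LYP-D3(BJ)/def2-SVP raises the barrier, counted from the reactant at its lowest located minimum, by 5.0 kcal/mol.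

Where does the step lead? The path ends with a reaction energy of -22.0 kcal/mol in electronic energy between the minima at the two ends of the path at ωB97M-V/def2-TZVP//B3LYP-D3(BJ)/def2-SVP in the gas phase. The separate molecules show a reaction energy of -20.8 kcal/mol in electronic energy between the separate, relaxed molecules of the two sides at ωB97M-V/def2-TZVP//B3LYP-D3(BJ)/def2-SVP in the gas phase. The geometry's own level gives a reaction energy of -23.3 kcal/mol in electronic energy between the minima at the two ends of the path at B3LYP-D3(BJ)/def2-SVP in the gas phase. The blind forecast of -20.0 kcal/mol for the reaction energy in electronic energy between the separate, relaxed molecules of the two sides at ωB97M-V/def2-TZVP//B3LYP-D3(BJ)/def2-SVP in the gas phase proved 0.8 kcal/mol too high, which counts as a hit.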